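Start with the two molecules as drawn, `C/[N+:7]([CH2-:1])=[CH:4]\[C:2](C)=O` and `c1coc(C[C:6]#[CH:8])n1`. What sits on the atoms that will react? In the first molecule, C1 is a bare methylene end with the formal negative charge. It is joined to N7, which has the formal positive charge and a methyl group. N7 is double-bonded to C4, and C4 holds one hydrogen and an acetyl group through C2. In the second molecule you have a triple bond between C6 and C8. C8 is the terminal carbon with its hydrogen, and C6 carries a methylene arm that leads to an oxazole ring.

So what can these two do? Each end of the first molecule, C1 and C4, has to bond to one end of the triple bond, and you have two ways of pairing them. One pairing is the substituted carbon at unsubstituted carbon path, `C/[N+:7]([CH2-:1])=[CH:4]\[C:2](C)=O.c1coc(C[C:6]#[CH:8])n1>>C[N:7]1[CH2:1][C:6](Cc2ncco2)=[CH:8][C@H:4]1[C:2](C)=O`. There C4-C8 forms and C1-C6 forms. The other pairing is the substituted carbon at substituted carbon path, `C/[N+:7]([CH2-:1])=[CH:4]\[C:2](C)=O.c1coc(C[C:6]#[CH:8])n1>>C[N:7]1[CH2:1][CH:8]=[C:6](Cc2ncco2)[C@@H:4]1[C:2](C)=O`. There C4-C6 forms and C1-C8 forms. Either product holds a five-membered ring with one nitrogen in it. In both products C6-C8 has dropped to a double bond and C4-N7 to a single bond, and the acetyl group stays on C4. What separates them is the neighbour of the carbon with the arm: C1 in the first product and C4 in the second.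

What would you guess from the drawings alone? The forecaster reasoned that the acetyl group would drain density from C4 and leave C1 as the nucleophilic end, but was probably mistaken about that end, which in an acyl-stabilised ylide like this is usually the enolate-like carbon, here C4. It reasoned that the arm on C6 would push the frontier coefficient toward C8 and make C8 the best acceptor of a nucleophile. On those premises, the forecaster thought that pairing C1 with C8 would give the best electronic match. It judged that this match would outweigh the penalty of bringing the acetyl group and the oxazolylmethyl arm together at C4-C6. The forecaster expected that the substituted carbon at substituted carbon path would have the lower barrier.

What follows is electronic energy at ωB97M-V/def2-TZVP on geometries from B3LYP-D3(BJ)/def2-SVP in the gas phase, with each barrier counted from the separated molecules, wherever nothing else is named. Now the two barriers: the blind forecast that the substituted carbon at substituted carbon path would have the lower barrier does not hold: the barrier in electronic energy above the separated molecules at ωB97M-V/def2-TZVP//B3LYP-D3(BJ)/def2-SVP in the gas phase on the substituted carbon at substituted carbon path, 3.2 kcal/mol, and that on the substituted carbon at unsubstituted carbon path, 3.5 kcal/mol, are about the same. How far apart do they sit? The barrier in electronic energy above the separated molecules at ωB97M-V/def2-TZVP//B3LYP-D3(BJ)/def2-SVP in the gas phase of the substituted carbon at unsubstituted carbon path and that of the substituted carbon at substituted carbon path lie 0.3 kcal/mol apart, which counts as about the same. And the verdict between them? The substituted carbon at substituted carbon path and the substituted carbon at unsubstituted carbon path lie too close to name a winner.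

Where, then, do the two transition states part company? You need one convention for that: the charges are IAO charges and the bond orders are of Wiberg's kind, in the IAO basis, at B3LYP-D3(BJ)/def2-SVP. Begin with what they share: the transition state is early in both paths, and the two paths are about the same in the mean share of their change in bond order that the two forming bonds have made and the charge on C4, all at the transition state.

Now turn to the atoms that meet. What charges do you find on C1 and on the two alkyne carbons? The calculation has -0.22 e on C1 at the transition state of the substituted carbon at unsubstituted carbon path, -0.24 e on C8 and -0.07 e on C6. Across the fork, the same three atoms carry -0.20 e on C1 at the transition state of the substituted carbon at substituted carbon path, -0.24 e on C8 and -0.05 e on C6.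

How evenly do the two new bonds come in? The synchronicity at the transition state of the substituted carbon at unsubstituted carbon path, 0.91, is larger than that at the transition state of the substituted carbon at substituted carbon path, 0.80. For the first pairing you can state it bond by bond: C1-C6 and C4-C8 are about equally far along at the transition state of the substituted carbon at unsubstituted carbon path.

What about the far end of each path, at the two products? The reaction energy in electronic energy between the separate, relaxed molecules of the two sides at ωB97M-V/def2-TZVP//B3LYP-D3(BJ)/def2-SVP in the gas phase on the substituted carbon at substituted carbon path, -77.7 kcal/mol, and that on the substituted carbon at unsubstituted carbon path, -77.2 kcal/mol, are about the same. Here is a second pair of barriers for you to read beside the first: the barrier in electronic energy above the separated molecules at B3LYP-D3(BJ)/def2-SVP in the gas phase on the substituted carbon at substituted carbon path, -2.0 kcal/mol, is lower than that on the substituted carbon at unsubstituted carbon path, 0.3 kcal/mol.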